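Let us read the groups off the drawing: `CC(=O)N(C)[c:6]1c[c:8]([O:4][CH2:3][CH:1]=[CH2:5])[cH:7][cH:9][cH:12]1>>CC(=O)N(C)[C:6]1=C[C:8](=[O:4])[C@H:7]([CH2:5][CH:1]=[CH2:3])[CH:9]=[CH:12]1`. C8 is a ring carbon that bears O4, and O4 carries the allyl chain, with the methylene end C3 on oxygen, C1 in the middle and the terminal methylene C5. C7, next to C8, is a ring carbon with one hydrogen. The amide nitrogen, which bears a methyl group and an acetyl group, stands on C6, and one unlabelled ring carbon separates C6 from C8.

As drawn, from left to right, this step is a Claisen-type [3,3]-sigmatropic rearrangement of an allyl vinyl or allyl aryl ether, sulfide or amine.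

Reading across the arrow, C7-C5 forms and O4-C3 breaks. C8-O4 rises to a double bond, C3-C1 rises to a double bond, and C1-C5 drops to a single bond. In the ring, C7-C8 drops to a single bond, and C9-C12 gains double-bond character. C7 ends up bearing its hydrogen and the allyl chain, now joined through C5, and C8 is a ketone carbon.

The saddle point and the minima on both sides were optimised at B3LYP-D3(BJ)/def2-SVP. At the saddle point, the ring of the reacting atoms is a chair of six atoms: O4, C3, C1, C5, C7 and C8. How high does this saddle point stand above the reactant, what is the reaction energy, and how far do those numbers differ from level to level?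

Let us fix our terms: unless something else is named, an energy here is an electronic energy at B3LYP-D3(BJ)/def2-SVP in the gas phase and a barrier is counted from the reactant at its lowest located minimum. For the saddle point, the calculation gives a 35.3 kcal/mol barrier in electronic energy above the reactant at its lowest located minimum at B3LYP-D3(BJ)/def2-SVP in the gas phase. Across the whole step we have a 9.6 kcal/mol reaction energy in electronic energy between the reactant and the product, each at its lowest located minimum at B3LYP-D3(BJ)/def2-SVP in the gas phase.

Now we hold the functional and change the basis set, with B3LYP-D3(BJ)/def2-TZVP as a single point on those optimised structures. Here the saddle point comes out with a 33.1 kcal/mol barrier in electronic energy above the reactant at its lowest located minimum at B3LYP-D3(BJ)/def2-TZVP//B3LYP-D3(BJ)/def2-SVP in the gas phase. For the two ends of the step, this calculation has an 8.6 kcal/mol reaction energy in electronic energy between the reactant and the product, each at its lowest located minimum at B3LYP-D3(BJ)/def2-TZVP//B3LYP-D3(BJ)/def2-SVP in the gas phase. In electronic energy in the gas phase, the change from B3LYP-D3(BJ)/def2-SVP to B3LYP-D3(BJ)/def2-TZVP//B3LYP-D3(BJ)/def2-SVP lowers the barrier, counted from the reactant at its lowest located minimum, by 2.2 kcal/mol.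

Then we hold that basis set and change the functional, with ωB97M-V/def2-TZVP, again as a single point. The saddle point now carries a 41.0 kcal/mol barrier in electronic energy above the reactant at its lowest located minimum at ωB97M-V/def2-TZVP//B3LYP-D3(BJ)/def2-SVP in the gas phase. The two ends of the step are separated by an 8.3 kcal/mol reaction energy in electronic energy between the reactant and the product, each at its lowest located minimum at ωB97M-V/def2-TZVP//B3LYP-D3(BJ)/def2-SVP in the gas phase. In electronic energy in the gas phase, the change from B3LYP-D3(BJ)/def2-SVP to ωB97M-V/def2-TZVP//B3LYP-D3(BJ)/def2-SVP raises the barrier, counted from the reactant at its lowest located minimum, by 5.7 kcal/mol.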